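A: Start with the drawn ring, `C[c:8]1[c:9](N)[n:6][cH:5][n:3]1O`. It has five ring atoms. N3 carries a hydroxyl group, C8 a methyl group, C9 an amino group, and C5 sits between the two ring nitrogens with only a hydrogen on it.

B: And the product?

A: `C/[C:8]([C:9](N)=[N+:6]=[CH-:5])=[N:3]\O`, an open chain. N3-C5 breaks, and nothing new forms in return. N3-C8 rises to a double bond, which leaves N3 as the nitrogen of an oxime. C9-C8 drops to a single bond. On the other side C9-N6 rises to a double bond, and the drawn structure puts a positive formal charge on N6 and a negative one on C5.

B: What would one say from the structures alone?

A: The forecaster reasoned that the ring must give up its cyclic stabilisation while no replacing bond pays for the broken one. It judged the open dipole to be a costly product, so it expected a demanding climb. The forecaster concluded that the transition state should lie toward the product end, with N3 and C5 already apart. It also expected a smooth passage with no intermediate, since it thought the electron shifts would accompany the single cleavage directly.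

B: Then follow the path. What are the conventions?

A: For the energies, energies are given in electronic energy at B3LYP-D3(BJ)/def2-SVP in the gas phase, unless something else is named, and a barrier is counted from the minimum at the reactant end of the path. For the bonding, the bond orders are of Wiberg's kind, in the IAO basis.

B: Where should I look at the breaking bond?

A: Close to the top of the profile: 76% into the stretch of the path in which the bonds change, the electronic energy at B3LYP-D3(BJ)/def2-SVP in the gas phase stands at 54.2 kcal/mol above the minimum at the reactant end of the path; N3-C5 is 2.40 Å long (bond order 0.24).

B: And where the bond changes end?

A: There, 100% into that stretch the energy stands at 53.5 kcal/mol; N3-C5 is 2.71 Å long (bond order 0.12).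

B: How is the top located on that stretch?

A: In the calculation the transition state comes at 79% of the stretch of the path in which the bonds change. On its position: the blind forecast that the transition state would be late holds: judged by how far the bond changes have come, the transition state is late.

B: Is there any stop on the way?

A: On the shape of the path: the forecast that the path would run in one stage holds: the path runs in one stage.

B: Now the height.

A: The calculation gives a barrier of 54.2 kcal/mol in electronic energy above the minimum at the reactant end of the path at B3LYP-D3(BJ)/def2-SVP in the gas phase. On the same geometries the second method gives a barrier of 58.6 kcal/mol in electronic energy above the minimum at the reactant end of the path at ωB97M-V/def2-TZVP//B3LYP-D3(BJ)/def2-SVP in the gas phase.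

B: And the number put forward from the structures?

A: On the barrier: the blind forecast of 55.0 kcal/mol for the barrier in electronic energy above the minimum at the reactant end of the path at B3LYP-D3(BJ)/def2-SVP in the gas phase lies 0.8 kcal/mol over the calculated value and counts as a hit.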